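Start with what sits on the reacting atoms in `CC[c:9]1o[cH:5][cH:8][cH:4]1.COC(=O)OC[CH:3]=[O:7]>>CC[C@:9]12O[C@H:5]([CH:8]=[CH:4]1)[C@H:3](COC(=O)OC)[O:7]2`. C9 carries the ethyl group and is bonded to the ring oxygen. C5 sits on the other side of that oxygen and carries a hydrogen. C3 is the aldehyde carbon, O7 is its oxygen, and the methylene on C3 leads on to the carbonate group. Which bonds change? C5-C3 forms, C9-O7 forms, C3-O7 drops to a single bond, C8-C4 rises to a double bond, C5-C8 drops to a single bond and C4-C9 drops to a single bond.

The step drawn here, read from left to right, is a hetero-Diels-Alder reaction of a diene with a heterodienophile.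

What would you forecast from the drawing alone? The forecaster reasoned that giving up the delocalization of the furan ring would be costly. It reasoned that this cost should push the barrier above what the aldehyde alone would suggest. It also thought that the strong carbon-oxygen double bond would recover less energy than an alkene partner would. The forecaster expected the reaction to run downhill in electronic energy. It argued that the lost delocalization would largely offset the gain from trading two pi bonds for two sigma bonds.

So how high is the climb? Unless the sentence names something else, read every energy as electronic energy at ωB97M-V/def2-TZVP on geometries from B3LYP-D3(BJ)/def2-SVP in the gas phase and every barrier as measured from the separated molecules. The calculation finds a barrier of 18.4 kcal/mol above the separated molecules, in electronic energy at ωB97M-V/def2-TZVP//B3LYP-D3(BJ)/def2-SVP in the gas phase. The blind forecast of 26.0 kcal/mol for the barrier in electronic energy above the separated molecules at ωB97M-V/def2-TZVP//B3LYP-D3(BJ)/def2-SVP in the gas phase proved 7.6 kcal/mol too high.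

Now walk away from the bare electronic energy. The first stop brings a barrier of 20.1 kcal/mol above the separated molecules, in electronic energy with zero-point energy at ωB97M-V/def2-TZVP//B3LYP-D3(BJ)/def2-SVP in the gas phase. Enthalpy comes next, with a barrier of 19.4 kcal/mol above the separated molecules, in enthalpy at ωB97M-V/def2-TZVP//B3LYP-D3(BJ)/def2-SVP in the gas phase. Then you reach a barrier of 33.2 kcal/mol above the separated molecules, in free energy (harmonic, 1 atm) at ωB97M-V/def2-TZVP//B3LYP-D3(BJ)/def2-SVP in the gas phase. A different treatment of the low modes brings a barrier of 34.3 kcal/mol above the separated molecules, in free energy (low modes after Grimme, 1 atm) at ωB97M-V/def2-TZVP//B3LYP-D3(BJ)/def2-SVP in the gas phase. What is a standard state? For dissolved molecules, it is the fixed reference concentration at which each species is counted in a free energy. On the molar reference you find a barrier of 31.3 kcal/mol above the separated molecules, in free energy (harmonic, 1 M) at ωB97M-V/def2-TZVP//B3LYP-D3(BJ)/def2-SVP in the gas phase.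

Now keep the geometries and change the method. With the saddle point and the minima on both sides kept as optimised at B3LYP-D3(BJ)/def2-SVP, the barrier in electronic energy above the separated molecules in the gas phase comes to 16.3 kcal/mol at B3LYP-D3(BJ)/def2-SVP, 18.3 kcal/mol at M06-2X/6-311+G(d,p), 15.7 kcal/mol at PBE0-D3(BJ)/def2-TZVP, 17.7 kcal/mol at ωB97X-D/def2-SVP and 18.4 kcal/mol at ωB97M-V/def2-TZVP.

And what about a solvent? At B3LYP-D3(BJ)/def2-SVP, in electronic energy, the SMD (solvation model based on density) continuum model of toluene in place of the gas phase raises the barrier, counted from the separated molecules, by 1.5 kcal/mol. Turning to the other solvent, at B3LYP-D3(BJ)/def2-SVP, in electronic energy, the SMD (solvation model based on density) continuum model of acetonitrile in place of the gas phase raises the barrier, counted from the separated molecules, by 2.6 kcal/mol.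

Where does the step lead? The path shows a reaction energy of 2.0 kcal/mol between the minima at the two ends of the path, in electronic energy at ωB97M-V/def2-TZVP//B3LYP-D3(BJ)/def2-SVP in the gas phase. The step has a reaction energy of -3.7 kcal/mol between the separate, relaxed molecules of the two sides, in electronic energy at ωB97M-V/def2-TZVP//B3LYP-D3(BJ)/def2-SVP in the gas phase. The blind forecast of -6.0 kcal/mol for the reaction energy in electronic energy between the separate, relaxed molecules of the two sides at ωB97M-V/def2-TZVP//B3LYP-D3(BJ)/def2-SVP in the gas phase proved 2.3 kcal/mol too low.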